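`COC(=O)[CH:4]=[N+:2]=[N-:7].C[C:1]#[CH:8]`

In the diazo compound the carbon C4 carries an ester group and one hydrogen, and it is bonded to N2, which is bonded in turn to the terminal nitrogen N7. In the alkyne, C1 carries a methyl group and C8 carries a hydrogen. The reaction as drawn is `COC(=O)[CH:4]=[N+:2]=[N-:7].C[C:1]#[CH:8]>>COC(=O)[C@H:4]1[N:2]=[N:7][C:1](C)=[CH:8]1`. As drawn, from left to right, this step is a 1,3-dipolar cycloaddition of a diazo compound to an alkyne. C4-C8 and N7-C1 are the new bonds, and they close a ring of five atoms: C4, N2, N7, C1 and C8. In the product, C4 still carries the ester group and one hydrogen.

From these structures the forecaster reasoned that the methyl group on C1 would nudge the barrier upward. The forecaster expected that this pair would not react fast at room temperature. The forecaster reasoned that giving up two pi bonds for two new sigma bonds would be strongly downhill. It thought that the five-membered ring would hold this energy release back.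

For the height of the barrier, unless something else is named, barriers are counted from the separated molecules and given in electronic energy, in the gas phase, at ωB97M-V/def2-TZVP//B3LYP-D3(BJ)/def2-SVP. The calculation gives this step a barrier that comes to 20.2 kcal/mol above the separated molecules, in electronic energy at ωB97M-V/def2-TZVP//B3LYP-D3(BJ)/def2-SVP in the gas phase. The blind forecast of 18.0 kcal/mol for the barrier in electronic energy above the separated molecules at ωB97M-V/def2-TZVP//B3LYP-D3(BJ)/def2-SVP in the gas phase came out 2.2 kcal/mol too low.

A second starting point is the minimum at the reactant end of the path, the complex of the two partners. From there the same saddle point has a barrier that comes to 24.1 kcal/mol above the complex of the two partners, in electronic energy at ωB97M-V/def2-TZVP//B3LYP-D3(BJ)/def2-SVP in the gas phase.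

The same geometries can also be taken through other levels of theory. The barrier in electronic energy above the separated molecules in the gas phase, always with the saddle point and the minima on both sides as optimised at B3LYP-D3(BJ)/def2-SVP, comes to 16.4 kcal/mol at B3LYP-D3(BJ)/def2-SVP, 20.3 kcal/mol at B3LYP/6-31G(d), 14.7 kcal/mol at B3LYP-D3(BJ)/6-31G(d), 20.1 kcal/mol at M06-2X/6-311+G(d,p) and 20.2 kcal/mol at ωB97M-V/def2-TZVP. Set against the level of the geometries, from B3LYP-D3(BJ)/def2-SVP to B3LYP/6-31G(d)//B3LYP-D3(BJ)/def2-SVP the barrier, counted from the separated molecules, rises by 3.9 kcal/mol; both barriers are in electronic energy in the gas phase. In the same direction, from B3LYP-D3(BJ)/def2-SVP to M06-2X/6-311+G(d,p)//B3LYP-D3(BJ)/def2-SVP the barrier, counted from the separated molecules, rises by 3.7 kcal/mol; both barriers are in electronic energy in the gas phase. In the other direction, from B3LYP-D3(BJ)/def2-SVP to B3LYP-D3(BJ)/6-31G(d)//B3LYP-D3(BJ)/def2-SVP the barrier, counted from the separated molecules, falls by 1.7 kcal/mol; both barriers are in electronic energy in the gas phase.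

The continuum media come last. Going from the gas phase to a conductor-like polarizable continuum model of acetonitrile at B3LYP-D3(BJ)/def2-SVP, in electronic energy, raises the barrier, counted from the separated molecules, by 2.3 kcal/mol; going from the gas phase to the SMD (solvation model based on density) continuum model of acetonitrile at B3LYP-D3(BJ)/def2-SVP, in electronic energy, raises the barrier, counted from the separated molecules, by 1.3 kcal/mol. Going from the gas phase to a conductor-like polarizable continuum model of toluene at B3LYP-D3(BJ)/def2-SVP, in electronic energy, raises the barrier, counted from the separated molecules, by 1.3 kcal/mol; going from the gas phase to the SMD (solvation model based on density) continuum model of toluene at B3LYP-D3(BJ)/def2-SVP, in electronic energy, moves the barrier, counted from the separated molecules, by 0.6 kcal/mol: the two values count as about the same.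

The step ends at the five-membered ring. It has a reaction energy of -47.9 kcal/mol between the separate, relaxed molecules of the two sides, in electronic energy at ωB97M-V/def2-TZVP//B3LYP-D3(BJ)/def2-SVP in the gas phase. The blind forecast of -52.0 kcal/mol for the reaction energy in electronic energy between the separate, relaxed molecules of the two sides at ωB97M-V/def2-TZVP//B3LYP-D3(BJ)/def2-SVP in the gas phase came out 4.1 kcal/mol too low. The path has a reaction energy of -43.9 kcal/mol between the minima at the two ends of the path, in electronic energy at ωB97M-V/def2-TZVP//B3LYP-D3(BJ)/def2-SVP in the gas phase. The geometry level gives a reaction energy of -39.4 kcal/mol between the minima at the two ends of the path, in electronic energy at B3LYP-D3(BJ)/def2-SVP in the gas phase.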